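What does this step make and break, bond by bond, and where does it stand in its class? At the reacting atoms of `O=C1CC[N+:2](=[CH2:3])[N-:6]1.FC(F)(F)c1ccc([C:9]#[CH:7])cc1>>O=C1CC[N:2]2[CH2:3][C:9](c3ccc(C(F)(F)F)cc3)=[CH:7][N:6]12`, a methylene end C3 sits on N2, a ring carbonyl group sits on N6, a para-substituted aryl ring sits on C9, and C7 carries one hydrogen.

As drawn, from left to right, this step is a 1,3-dipolar cycloaddition of an azomethine imine to an alkyne.

The azomethine imine is a five-membered ring built from two nitrogens, two methylene carbons and one carbonyl carbon, with a further methylene carbon outside the ring. N2 carries the formal positive charge and a double bond to C3, and N6 carries the formal negative charge. The alkyne is a benzene ring bearing a trifluoromethyl group and, para to it, the triple bond C9-C7. The product is a neutral bicycle of two five-membered rings that share a nitrogen-nitrogen bond, and it carries the aryl ring with its trifluoromethyl group. Its new ring runs N2, C3, C9, C7, N6. Two bonds form: C3-C9 joins the methylene end to the aryl-bearing carbon, and N6-C7 joins the anionic nitrogen to the carbon with the hydrogen. N2-C3 drops to a single bond, and C3 is now a methylene group between N2 and C9. C9-C7, a triple bond on the left, is a double bond in the product. Both formal charges are gone: N2 is bonded to C3, N6 and a ring methylene carbon, and N6 is bonded to N2, C7 and the carbonyl carbon.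

The geometries come from B3LYP-D3(BJ)/def2-SVP and stay the same at both levels; reaction energies are differences between the separate, relaxed molecules of the two sides; the energies are electronic, in the gas phase.

The reaction energy of this step is -55.6 kcal/mol at B3LYP/def2-SVP, -62.8 kcal/mol at B3LYP-D3(BJ)/def2-SVP: a shift of -7.2 kcal/mol.

Among the 137 steps counted for this class, the median shift is -7.9 kcal/mol and eight of ten fall between -9.4 kcal/mol and -6.8 kcal/mol; this step is among those counted and lies inside that span.

For a further step of this class, take 7.9 kcal/mol off the value at B3LYP/def2-SVP, and the result estimates its reaction energy at B3LYP-D3(BJ)/def2-SVP, give or take 1.5 kcal/mol (how far the span above reaches from its median); that margin is on the change of level alone.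

This step by the rule: -55.6 kcal/mol less 7.9 kcal/mol comes to -63.5 kcal/mol, where B3LYP-D3(BJ)/def2-SVP gives -62.8 kcal/mol; the difference, 0.7 kcal/mol, is inside the margin. This step's reaction energy is better taken from ωB97M-V/def2-TZVP, which on the same geometries gives -59.7 kcal/mol.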